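Let us put `CS[C:6](=[S:4])[O:3][CH2:9][CH2:8]C#N` on the board and start where the forecaster started. The forecaster pictured a thermal syn elimination through a ring of six atoms, with no intermediate expected. What we can read from the drawing is this: the thione sulfur S4 hangs on C6, C6 is joined through O3 to the methylene C9, and C9 is joined to C8, which carries H8 and the cyano group. The products are `CS[C:6]([SH:4])=[O:3]` and `N#C[CH:8]=[CH2:9]`. So H8-S4 forms, H8-C8 breaks and C9-O3 breaks, while the ring closes over S4, C6, O3, C9, C8 and H8.

Now the substituents, as the forecaster saw them. The forecaster reasoned that the cyano group on C8 should make H8 easier to hand over to sulfur, and that it would steady negative charge building on C8. It reasoned that C9, a primary carbon, would get no help as a cation, so the cleavage of the carbon-oxygen bond should be pushed by the hydrogen transfer. The forecaster concluded that the barrier should lie somewhat under that of a primary xanthate lacking such a group. For the geometry, the forecaster expected the hydrogen about midway between C8 and S4, and it expected the bond from C9 to O3 to be clearly stretched but still short of the separated products. The forecaster judged that this would make a central transition state.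

Now we turn to what the calculation gives, geometry before energy. At the saddle point we find lengths of 1.66 Å for H8-S4 and 1.36 Å for H8-C8 and 1.91 Å for C9-O3 at the transition state. For reference, the starting minimum has H8-C8 at 1.10 Å at the reactant end of the path and C9-O3 at 1.43 Å, and the other minimum has H8-S4 at 1.35 Å at the product end of the path. The ring is close to eclipsed along the two carbons, with an angle H8-C8-C9-O3 of 18° at the transition state.

How far has each bond come? A word on definitions: bond orders are Wiberg bond orders in the IAO basis and charges are IAO charges, at B3LYP-D3(BJ)/def2-SVP. In the calculation, H8-S4 has made 47% of its change in bond order at the transition state, and H8-C8 has made 51% of its change in bond order. For the bond to oxygen, C9-O3 has made 53% of its change in bond order. On the whole, the three forming and breaking bonds have made 51% of their change in bond order on average, and the calculation gives a synchronicity of 0.96 at the transition state. As for the shape of the profile, the path runs in one stage. What about the charge on C8 that the forecaster had in mind? The calculation gives a charge of -0.29 e on C8 at the reactant end of the path and a charge of -0.32 e on C8 at the transition state.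

Then the height of the climb. Our convention: what follows is electronic energy at ωB97M-V/def2-TZVP on geometries from B3LYP-D3(BJ)/def2-SVP in the gas phase wherever nothing else is named, with each barrier counted from the minimum at the reactant end of the path. The calculation gives a 44.8 kcal/mol barrier in electronic energy above the minimum at the reactant end of the path at ωB97M-V/def2-TZVP//B3LYP-D3(BJ)/def2-SVP in the gas phase. Across the functionals we have, the same saddle point gives a barrier in electronic energy above the minimum at the reactant end of the path in the gas phase of 39.3 kcal/mol at B3LYP-D3(BJ)/def2-SVP, 47.3 kcal/mol at M06-2X/def2-SVP, 44.7 kcal/mol at ωB97X-D/def2-SVP, 43.5 kcal/mol at ωB97X-D/def2-TZVP and 44.8 kcal/mol at ωB97M-V/def2-TZVP. Between the two ends, the calculation gives a reaction energy of 7.2 kcal/mol in electronic energy between the minima at the two ends of the path at ωB97M-V/def2-TZVP//B3LYP-D3(BJ)/def2-SVP in the gas phase.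

That leaves us to go through the guesses one by one. On the place of the saddle point along the path: the blind forecast that the transition state would be central holds: the transition state is central. On the new bond to sulfur: the blind forecast of 1.65 Å for H8-S4 at the transition state came out 0.01 Å too short, which counts as a hit. On the bond to oxygen: the forecast of 2.10 Å for C9-O3 came out 0.19 Å too long. On the energy: the blind forecast of 32.0 kcal/mol for the barrier in electronic energy above the minimum at the reactant end of the path at ωB97M-V/def2-TZVP//B3LYP-D3(BJ)/def2-SVP in the gas phase came out 12.8 kcal/mol too low.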